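Look first at what the drawing puts on the reacting atoms: `[CH2:1]=[N+:6]=[N-:2].COC(=O)c1ccc([C:9]#[C:8]C)cc1>>COC(=O)c1ccc([C:9]2=[C:8](C)[CH2:1][N:6]=[N:2]2)cc1`. C1 carries two hydrogens, and N2 is the terminal nitrogen bonded to N6. On the other partner, C9 bears the benzene ring with its ester group at the para position, and C8 bears a methyl group. Two bonds form, C1-C8 and N2-C9. The product `COC(=O)c1ccc(C2=C(C)CN=N2)cc1` holds a five-membered ring. The step drawn here, read from left to right, is a 1,3-dipolar cycloaddition of a diazo compound to an alkyne.

What should those groups do to the climb? The forecaster reasoned that the aryl ester would lower the empty orbital of the alkyne and make it a better partner for the carbon end of the dipole. The forecaster thought that the methyl group on C8 would raise the barrier slightly and partly cancel that help. And what of the energy of the whole step? The forecaster argued that two pi bonds would be traded for two new sigma bonds. It expected the aryl ring to recover its lost conjugation at the new double bond on C9. The forecaster judged that the step should run strongly downhill.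

A figure means something once its convention is fixed: unless something else is named, barriers are counted from the separated molecules and given in electronic energy, in the gas phase, at ωB97M-V/def2-TZVP//B3LYP-D3(BJ)/def2-SVP.

How high, then, is the saddle point? The calculation finds a barrier that comes to 18.6 kcal/mol above the separated molecules, in electronic energy at ωB97M-V/def2-TZVP//B3LYP-D3(BJ)/def2-SVP in the gas phase. On the height of the climb, the blind forecast of 13.0 kcal/mol for the barrier in electronic energy above the separated molecules at ωB97M-V/def2-TZVP//B3LYP-D3(BJ)/def2-SVP in the gas phase proved 5.6 kcal/mol too low.

From where else can the count begin? The two partners also form a complex at the reactant end of the path. Starting there, the calculation has a barrier that comes to 22.2 kcal/mol above the complex of the two partners, in electronic energy at ωB97M-V/def2-TZVP//B3LYP-D3(BJ)/def2-SVP in the gas phase. What separates the two zeros? Counted from the complex of the two partners the barrier in electronic energy at B3LYP-D3(BJ)/def2-SVP in the gas phase is 5.0 kcal/mol higher than counted from the separated molecules. One caution: in a basis of this size each partner borrows the other's basis functions once the two are close, which lowers the complex and the transition state by a few kcal/mol against the separated molecules (basis-set superposition).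

Does the figure depend on the method when the geometries stay untouched? The barrier in electronic energy above the separated molecules in the gas phase, always with the saddle point and the minima on both sides as optimised at B3LYP-D3(BJ)/def2-SVP, comes to 14.8 kcal/mol at B3LYP-D3(BJ)/def2-SVP, 17.9 kcal/mol at M06-2X/6-311+G(d,p), 16.8 kcal/mol at M06-2X/6-31G(d), 18.5 kcal/mol at ωB97X-D/6-311+G(d,p) and 18.6 kcal/mol at ωB97M-V/def2-TZVP. How large is each shift against the geometry's own level? Set against B3LYP-D3(BJ)/def2-SVP, M06-2X/6-31G(d)//B3LYP-D3(BJ)/def2-SVP raises the barrier, counted from the separated molecules, by 2.0 kcal/mol; both barriers are in electronic energy in the gas phase. Then, set against B3LYP-D3(BJ)/def2-SVP, M06-2X/6-311+G(d,p)//B3LYP-D3(BJ)/def2-SVP raises the barrier, counted from the separated molecules, by 3.1 kcal/mol; both barriers are in electronic energy in the gas phase. And finally, set against B3LYP-D3(BJ)/def2-SVP, ωB97X-D/6-311+G(d,p)//B3LYP-D3(BJ)/def2-SVP raises the barrier, counted from the separated molecules, by 3.7 kcal/mol; both barriers are in electronic energy in the gas phase.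

What of a continuum around the molecules? The barrier, counted from the separated molecules, moves by 0.6 kcal/mol on the way from the gas phase into a conductor-like polarizable continuum model of acetonitrile, at B3LYP-D3(BJ)/def2-SVP, in electronic energy: the two values count as about the same. Likewise, the barrier, counted from the separated molecules, moves by 0.1 kcal/mol on the way from the gas phase into a conductor-like polarizable continuum model of toluene, at B3LYP-D3(BJ)/def2-SVP, in electronic energy: the two values count as about the same. Again, the barrier, counted from the separated molecules, moves by 0.1 kcal/mol on the way from the gas phase into the SMD (solvation model based on density) continuum model of toluene, at B3LYP-D3(BJ)/def2-SVP, in electronic energy: the two values count as about the same.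

Where does the step lead? The calculation reports a reaction energy of -55.1 kcal/mol between the separate, relaxed molecules of the two sides, in electronic energy at ωB97M-V/def2-TZVP//B3LYP-D3(BJ)/def2-SVP in the gas phase. The blind forecast of -44.0 kcal/mol for the reaction energy in electronic energy between the separate, relaxed molecules of the two sides at ωB97M-V/def2-TZVP//B3LYP-D3(BJ)/def2-SVP in the gas phase proved 11.1 kcal/mol too high. The path has a reaction energy of -51.3 kcal/mol between the minima at the two ends of the path, in electronic energy at ωB97M-V/def2-TZVP//B3LYP-D3(BJ)/def2-SVP in the gas phase. The same path also carries a reaction energy of -47.5 kcal/mol between the minima at the two ends of the path, in electronic energy at B3LYP-D3(BJ)/def2-SVP in the gas phase.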